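Two bonds have to be made in `C/[N+:4]([O-:6])=[CH:1]/c1ccccc1F.C1[CH:3]=[CH:9]1>>C[N:4]1[O:6][C@@H:9]2C[C@@H:3]2[C@H:1]1c1ccccc1F`: C1-C3 and O6-C9. The step drawn here, read from left to right, is a 1,3-dipolar cycloaddition of a nitrone to an alkene. C1-N4 drops to a single bond, and C3-C9 drops to a single bond. On the left stands the nitrone: N4 carries a methyl group and O6 and is double-bonded to C1, with a formal positive charge on N4 and a formal negative charge on O6. C1 bears one hydrogen and a phenyl ring with fluorine at the ortho position. The alkene is a three-membered carbon ring in which C3 and C9 are the doubly bonded atoms; each bears one hydrogen, and a methylene group is bonded to both. On the right stands one neutral bicyclic molecule. The new bonds C1-C3 and O6-C9 close a five-membered ring that runs through C1, C3, C9, O6 and N4. This ring shares C3-C9 with the three-membered ring. N4 and O6 carry no formal charge in the product, and C1, C3 and C9 are each drawn as stereocentres with a defined configuration. By reaction energy is meant the difference between the separate, relaxed molecules of the two sides; electronic energies in the gas phase are used throughout; the geometries come from B3LYP-D3(BJ)/def2-SVP and stay the same at both levels. This step's reaction energy is -41.3 kcal/mol at B3LYP/def2-SVP and -47.7 kcal/mol at B3LYP-D3(BJ)/def2-SVP, a shift of -6.4 kcal/mol. Within the class, over 482 counted steps, the shift has its median at -7.4 kcal/mol; -9.0 kcal/mol to -6.1 kcal/mol holds eight of ten; this step, one of those counted, lies inside that span. With a further step of this class in hand, the class's rule gives that step's reaction energy at B3LYP-D3(BJ)/def2-SVP as the one at B3LYP/def2-SVP less 7.4 kcal/mol, give or take 1.6 kcal/mol (how far that span reaches from its median); the margin tells how well the one level can stand in for the other in this class, not how accurate either is. On this step: -41.3 kcal/mol less 7.4 kcal/mol gives -48.7 kcal/mol, where B3LYP-D3(BJ)/def2-SVP gives -47.7 kcal/mol, a gap of 1.0 kcal/mol, inside the margin.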